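Which bonds have to be made and broken across `COc1cccc([C:5]([C:6](C)=[CH2:8])=[N+:7]=[N-:3])c1>>COc1cccc([C:5]2=[C:6](C)[CH2:8][N:3]=[N:7]2)c1`, and what becomes of C8-N3, C6-C5 and C8-C6? As drawn, from left to right, this step is a 1,5-electrocyclisation of a vinyldiazo compound to a 3H-pyrazole. What are you looking at on the left? The reactant is a diazo compound: C5 carries the diazo group, with N7 as its formally positive central nitrogen and N3 as its formally negative terminal nitrogen. C5 also bears a phenyl ring with a methoxy group in the meta position, and it is bonded to C6. C6 bears a methyl group and the methylene end C8, which is joined to it by a double bond. Now the bonds. C8-N3 forms, and no bond breaks. C6-C5 rises to a double bond, and C8-C6 and C5-N7 each drop to a single bond. What do you get on the right? The new bond closes a five-membered ring of C5, C6, C8, N3 and N7, and the formal charges are gone. C8 is now a methylene carbon between C6 and N3, and C5 bears the aryl ring beside N7. The geometries come from B3LYP-D3(BJ)/def2-SVP; the barriers, electronic energies in the gas phase, count from the reactant at its lowest located minimum. Between B3LYP-D3(BJ)/def2-SVP and ωB97M-V/def2-TZVP this step's barrier moves by +1.0 kcal/mol: from 24.0 kcal/mol to 25.0 kcal/mol. Its class, 99 steps computed alike, has a median of +0.7 kcal/mol for that change, with eight of ten from -0.3 kcal/mol to +1.2 kcal/mol: this step lies inside that span. A median move of +0.7 kcal/mol is less than the scatter around it: the allowance counts for more than the median; for a next step computed alike expect the barrier at ωB97M-V/def2-TZVP within 1.0 kcal/mol of its barrier at B3LYP-D3(BJ)/def2-SVP plus the class's median: the sum lay that near in eight of ten or more of the steps counted. Two distances for this step: 1.0 kcal/mol between its barriers at B3LYP-D3(BJ)/def2-SVP and at ωB97M-V/def2-TZVP as they stand, 0.3 kcal/mol once the median is added (24.7 kcal/mol): the latter is within the allowance. This step belongs to the 99 steps counted.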